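How high is the barrier for this ring to move? I start with the drawing. `[CH2:9]1[CH2:6][N:3]([CH2:1][CH2:7][CH:5]1[C@H:2](N1CCC(c2c3c([nH]c2)cccc3)CC1)CO)[C:4](/C=C/c1ccc(Cl)c(Cl)c1)=[O:8]` I follow the moving part: C6-C9-C5-C7-C1-N3. A bond from N3 to C6 completes the ring. N3 carries C4, and C4 carries O8 and an alkene arm ending in a chlorinated benzene ring. C5 carries C2. C2 holds a hydroxymethyl group and the nitrogen of another piperidine, and that ring bears an indole. The indole and the chlorinated ring sit far from the moving atoms. The step is a piperidine ring leaving its chair. I look at the start. C2 on C5 is equatorial in the starting chair. Energies and geometries were produced by OrbMol v2 (a neural network potential). Before I open the numbers, I read the blind forecast.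

The forecaster saw the ring as a chair with one flattened corner at N3, where the acyl group drew the nitrogen's lone pair into the carbonyl on C4. It reasoned that this almost planar nitrogen removed some torsional strain and left the ring softer there than cyclohexane, and it put the barrier a little below the carbocyclic value. It thought the amide plane would stay intact, with only gentle twisting about N3, while the conjugated arm simply rode along. It placed the main strain in eclipsing along C9-C5 and C5-C7 on the way through the top. It judged that the branched group on C5 could keep a roughly pseudo-equatorial place, adding only a small penalty through gauche contacts that rotation about C5-C2 would largely relieve. It set the twist-boat a little nearer the chair than in cyclohexane, again for the planar nitrogen, and it saw no new hydrogen bond from the hydroxyl to stabilise the end.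

Now the numbers. Gas-phase electronic energy is meant, counted from the starting form, except where stated. My answer is a climb of 8.6 kcal/mol in electronic energy to the saddle point. A single initial conformer underlies the barrier. I also note a free energy barrier of 8.8 kcal/mol at 298 K (low modes after Grimme). A chair lies at the start and a twist-boat at the end. I go to the end of the step. The end lies 5.4 kcal/mol above the start in electronic energy. In free energy at 298 K the end lies at 5.5 kcal/mol against the start. I read a return barrier of 3.2 kcal/mol in electronic energy. Then I follow the ring along the path. The total pucker of the ring is 0.56 Å in the chair, 0.60 Å at the top and 0.77 Å in the twist-boat. The step ends short of the opposite chair, which was left out. The twist about C4-N3 (zero when flat) is about 5° at the top. The potential was built to copy ωB97M-V with def2-TZVPD. Now the verdicts on the forecast. For the barrier in electronic energy the guess came to 9.8 kcal/mol, 1.2 kcal/mol too high. On end minus start in electronic energy the forecaster named 5.0 kcal/mol, which is 0.4 kcal/mol too low.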